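Look at the board with me: `C[Si](C)(C)[CH:1]=[N+:6]=[N-:5].FC(F)(F)[C:4]#[CH:3]>>C[Si](C)(C)[C@@H:1]1[N:6]=[N:5][CH:3]=[C:4]1C(F)(F)F`. The forecaster thought that C1 would be the nucleophilic end of the diazo group. Now read off what you can see for yourself. The step drawn here, read from left to right, is a 1,3-dipolar cycloaddition of a diazo compound to an alkyne. Partner A is `C[Si](C)(C)[CH:1]=[N+:6]=[N-:5]`, which bears C1, N5 and N6, and partner B is `[CH:3]#[C:4]C(F)(F)F`, which bears C3 and C4. In partner A, C1 carries the trimethylsilyl group and one hydrogen, and the chain runs on through N6 to the terminal N5. In partner B, C4 carries the trifluoromethyl group and C3 is the terminal carbon of the triple bond. Which bonds have to form? C1-C4 closes on one side and N5-C3 on the other, and the product is a five-membered ring made of C1, N6, N5, C3 and C4.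

What did all this suggest about the barrier? The forecaster reasoned that C1 would normally pair with C3. It judged the drawn pairing of C1 with C4 to be the electronically less favoured one. The forecaster inferred a figure for the barrier from that pairing. And the two forming bonds? The forecaster expected them to differ in length. It expected C1-C4 to be the shorter one, since C1 would attack as a nucleophilic carbon at the carbon bearing the withdrawing trifluoromethyl group. It expected N5-C3 to be the longer one, since N5 would be a poorer donor than C1. What of the look of the transition state? The forecaster judged the ring closure to be strongly exothermic. It concluded that the transition state should be early with both bonds still long.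

Now turn to the calculation, and begin at the saddle point itself. Its optimised structure has a single imaginary frequency of 412i cm-1. Along the path the bonds change in one stage. Take the forming bonds one at a time, and you meet C1-C4 at 2.26 Å at the transition state. The forecast of 2.25 Å for C1-C4 came out 0.01 Å too short, which counts as a hit. The same structure shows N5-C3 at 2.29 Å. The forecast of 2.40 Å for N5-C3 came out 0.11 Å too long, which counts as a hit. The closed ring has C1-C4 at 1.47 Å at the product end of the path and N5-C3 at 1.40 Å.

How far have the bonds come? You need a measure for that question: by bond order is meant the Wiberg bond order in the IAO basis, by charge the IAO charge, at B3LYP-D3(BJ)/def2-SVP. The bond order of C1-C4 at the transition state, 0.30, and that of N5-C3, 0.28, are about the same. The existing bonds of the ring carry a C1-N6 bond order of 1.35 at the transition state, a C4-C3 bond order of 2.53 and an N6-N5 bond order of 2.28. C1-C4 has covered 27% of the way to its product bond order, and N5-C3 has covered 22% of the way to its product bond order. On average the two forming bonds stand at 25% of their change in bond order. On the look of the saddle point, the blind forecast that the transition state would be early holds: the saddle point is early.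

Which orbital pair lies closer in energy? The gap from the HOMO of partner B to the LUMO of partner A at B3LYP-D3(BJ)/def2-SVP, 7.8 eV, is larger than the gap from the HOMO of partner A to the LUMO of partner B at B3LYP-D3(BJ)/def2-SVP, 5.6 eV. On the side of the charges, partner A has given up 0.18 e of charge at the transition state, and partner B has taken up 0.18 e of charge at the transition state.

What does it cost to reach this shape? The ground rules for energies come here: the level is M06-2X/def2-TZVP//B3LYP-D3(BJ)/def2-SVP in the gas phase and the energies are given in electronic energy, unless something else is named; a barrier is counted from the separated molecules. The electronic distortion energy of partner A at B3LYP-D3(BJ)/def2-SVP in the gas phase, 16.1 kcal/mol, is larger than that of partner B, 11.5 kcal/mol. Opposite that cost stands an electronic interaction energy of -22.4 kcal/mol between the two distorted partners at the transition state at B3LYP-D3(BJ)/def2-SVP in the gas phase. The step as a whole comes with a reaction energy in electronic energy between the separate, relaxed molecules of the two sides at M06-2X/def2-TZVP//B3LYP-D3(BJ)/def2-SVP in the gas phase that comes to -58.9 kcal/mol.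

So how high is the barrier? You have two figures to look at. The first is a barrier in electronic energy above the separated molecules at B3LYP-D3(BJ)/def2-SVP in the gas phase that comes to 5.3 kcal/mol. The second is a barrier in electronic energy above the separated molecules at M06-2X/def2-TZVP//B3LYP-D3(BJ)/def2-SVP in the gas phase that comes to 12.3 kcal/mol. The blind forecast of 14.0 kcal/mol for the barrier in electronic energy above the separated molecules at M06-2X/def2-TZVP//B3LYP-D3(BJ)/def2-SVP in the gas phase came out 1.7 kcal/mol too high, which counts as a hit.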